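At the reactant end of the path lies the acyl azide `O=[C:9]([N:3]=[N+:6]=[N-:4])[c:8]1cccc(F)c1`, with every bond as drawn. C9 is the carbonyl carbon. It carries the oxygen, it is joined to the ring at C8, and it is joined to the azide chain at N3. That chain runs from N3 through N6 to N4, with a formal positive charge on N6 and a formal negative charge on N4. A fluorine stands on the six-membered ring, meta to C8.

What has to happen to reach the product end? The products are dinitrogen `[N:4]#[N:6]` and the isocyanate `O=[C:9]=[N:3][c:8]1cccc(F)c1`. In the isocyanate the ring is attached to nitrogen, and C9 stands between N3 and the oxygen. The ring carbon C8 has changed partners: C8-C9 breaks and the new bond C8-N3 forms. N3-N6 breaks as well, and that frees N6 and N4 as the dinitrogen molecule. C9-N3 rises to a double bond. N6-N4 rises to a triple bond. Two bonds break, one forms, and two change their order.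

Where on the path does the transition state lie? Progress along the path can be read from the lengths and bond orders of the changing bonds. The bond orders are of Wiberg's kind, in the IAO basis and the charges are IAO charges. What follows is electronic energy at B3LYP-D3(BJ)/def2-SVP in the gas phase wherever nothing else is named, with each barrier counted from the minimum at the reactant end of the path. The transition state comes at 22% of the stretch of the path in which the bonds change. Judged by how far the bond changes have come, the transition state is early. In the molecule at that place, the atoms to look at are C8, C9, N3 and N6: 22% into the stretch of the path in which the bonds change, the electronic energy at B3LYP-D3(BJ)/def2-SVP in the gas phase stands at 41.1 kcal/mol above the minimum at the reactant end of the path; C8-N3 is 2.12 Å long (bond order 0.18), C8-C9 is 1.56 Å long (0.80), N3-N6 is 1.77 Å long (0.51).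

How high does this saddle point stand? The azide has to pass over a barrier of 41.1 kcal/mol in electronic energy above the minimum at the reactant end of the path at B3LYP-D3(BJ)/def2-SVP in the gas phase. Beside it stands a barrier of 31.9 kcal/mol in electronic energy above the minimum at the reactant end of the path at ωB97M-V/def2-TZVP//B3LYP-D3(BJ)/def2-SVP in the gas phase.

Do the bonds change together, or one after the other? N3-N6 is the bond on the chain side of N3, while C8-N3 and C8-C9 are the two bonds at the ring carbon. The path runs in one stage. N3-N6 is half changed at 17% of the stretch of the path in which the bonds change, C8-N3 is half changed at 44% of that stretch, and C8-C9 is half changed at 44% of that stretch. Along the path N3-N6 changes before C8-N3, and along the path C8-C9 lags behind N3-N6.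

Where does the path end? At the product end the drawn structures have C8 on N3, C9 between N3 and the oxygen, and N6 and N4 as a molecule of their own. The atoms to look at are the same four as at the saddle point. 100% into the stretch of the path in which the bonds change, the electronic energy at B3LYP-D3(BJ)/def2-SVP in the gas phase stands at 30.7 kcal/mol below the minimum at the reactant end of the path; C8-N3 is 1.43 Å long (bond order 0.96), C8-C9 is 2.14 Å long (0.05), N3-N6 is 2.72 Å long (0.01).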